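I begin with the drawing: `C[CH:8]([CH3:6])[S@+:1](C)[CH-:7]c1cccc(Cl)c1>>C[CH:8]=[CH2:6].C[S:1][CH2:7]c1cccc(Cl)c1`. Sulfur S1 holds three carbons: a methyl group, the ylide carbon C7 and the carbon C8. S1 bears the positive formal charge and C7 the negative one. C7 also holds one hydrogen and a phenyl ring with chlorine meta to C7. C8 holds one hydrogen, a methyl group and C6. C6 is a methyl carbon too, and one of its hydrogens is H6.

Now I read across the arrow. H6 moves from C6 to C7, so H6-C7 forms and H6-C6 breaks. C8-S1 breaks as well. C6-C8 rises to a double bond. That makes one bond formed and two broken, and S1 keeps its methyl group and C7.

The step drawn here, read from left to right, is an alpha',beta elimination of a free sulfonium ylide over five centres, the ylide carbon taking the beta hydrogen, giving an alkene and a sulfide.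

How high is the barrier? And how far does that number differ from level to level? I fix the ground beneath the question. The saddle point and the minima on both sides were optimised at B3LYP-D3(BJ)/def2-SVP, and each other level is a single point on those structures. What follows is electronic energy at B3LYP-D3(BJ)/def2-SVP in the gas phase, with each barrier counted from the reactant at its lowest located minimum, wherever nothing else is named.

I take the geometry's own level. There the step costs a 12.5 kcal/mol barrier at B3LYP-D3(BJ)/def2-SVP in the gas phase, in electronic energy, above the reactant at its lowest located minimum. What about the balance between the two sides? I write down a reaction energy of -20.9 kcal/mol at B3LYP-D3(BJ)/def2-SVP in the gas phase, in electronic energy, between the separate, relaxed molecules of the two sides.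

Next I change both functional and basis set. For the same saddle point, the calculation now has an 18.4 kcal/mol barrier at PBE0-D3(BJ)/def2-TZVP//B3LYP-D3(BJ)/def2-SVP in the gas phase, in electronic energy, above the reactant at its lowest located minimum. I state the shift. With B3LYP-D3(BJ)/def2-SVP as the reference, PBE0-D3(BJ)/def2-TZVP//B3LYP-D3(BJ)/def2-SVP gives a barrier, counted from the reactant at its lowest located minimum, that is 5.9 kcal/mol higher, in electronic energy in the gas phase. The two sides now stand at a reaction energy of -14.6 kcal/mol at PBE0-D3(BJ)/def2-TZVP//B3LYP-D3(BJ)/def2-SVP in the gas phase, in electronic energy, between the separate, relaxed molecules of the two sides.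

One level remains. It keeps the basis set of the geometry's level and changes the functional alone. Here the step costs an 18.1 kcal/mol barrier at ωB97X-D/def2-SVP//B3LYP-D3(BJ)/def2-SVP in the gas phase, in electronic energy, above the reactant at its lowest located minimum. Again I state the shift. With B3LYP-D3(BJ)/def2-SVP as the reference, ωB97X-D/def2-SVP//B3LYP-D3(BJ)/def2-SVP gives a barrier, counted from the reactant at its lowest located minimum, that is 5.6 kcal/mol higher, in electronic energy in the gas phase. The two sides complete the account with a reaction energy of -22.1 kcal/mol at ωB97X-D/def2-SVP//B3LYP-D3(BJ)/def2-SVP in the gas phase, in electronic energy, between the separate, relaxed molecules of the two sides.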